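Start with what sits on the reacting atoms, and keep the drawing in front of you. In `CC(C)[C:7]#[N+:1][O-:6]` an isopropyl group sits on C7. C7 is triply bonded to N1, N1 bears a formal positive charge, and N1 is joined to O6, which bears a formal negative charge. So O6, N1 and C7 make a chain of three atoms, with C7 and O6 as its two ends. Now the other partner, `c1coc([C:9]#[N:3])n1`. C9 is joined to a carbon of a five-membered ring, the ring carbon that stands between the ring oxygen and the ring nitrogen. N3 is the bare end of the cyano group, triply bonded to C9 and carrying nothing else.

You can write the whole step as `CC(C)[C:7]#[N+:1][O-:6].c1coc([C:9]#[N:3])n1>>CC(C)[c:7]1[n:1][o:6][c:9](-c2ncco2)[n:3]1`. As drawn, from left to right, this step is a 1,3-dipolar cycloaddition of a nitrile oxide to a cyano group.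

What changes in that drawing? Two bonds form, C7-N3 and O6-C9. Which way round does the cyano group go? As drawn, N3 ends up on the carbon with the isopropyl group, and C9 ends up on oxygen. C7, N1, O6, C9 and N3 therefore make one new ring of five atoms, and the old ring stays attached at C9. No atom is lost: both partners end in one molecule.

Now take the path from the reactant end. The setting, unless another is named: electronic energy, B3LYP-D3(BJ)/def2-SVP, the gas phase, with a barrier measured from the complex of the two partners. Bond orders are Wiberg bond orders in the IAO basis and charges are IAO charges.

Put your eye on the pairs C7 and N3, O6 and C9. At 4% of the stretch of the path in which the bonds change, the electronic energy at B3LYP-D3(BJ)/def2-SVP in the gas phase is 11.2 kcal/mol above the complex of the two partners, with C7-N3 at 2.41 Å (bond order 0.07), O6-C9 at 2.49 Å (0.07).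

Where does the transition state lie? The transition state lies at 35% of the stretch of the path in which the bonds change.

How high is it? The calculation finds a barrier of 17.0 kcal/mol in electronic energy above the complex of the two partners at B3LYP-D3(BJ)/def2-SVP in the gas phase. Beside it stands a barrier of 18.3 kcal/mol in electronic energy above the complex of the two partners at ωB97M-V/def2-TZVP//B3LYP-D3(BJ)/def2-SVP in the gas phase.

How far have the forming bonds come there? Early or late is judged here by the bond orders: on average the two forming bonds have come 23% of their way at the transition state (early under 40%, late over 60%), which makes it early; the place on the way, in per cent of the stretch, is a second measure. Along the path the bonds change in one stage.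

Past the saddle point, look again at C7-N3 and O6-C9. At 48% of the stretch of the path in which the bonds change, the electronic energy at B3LYP-D3(BJ)/def2-SVP in the gas phase is 14.4 kcal/mol above the complex of the two partners, with C7-N3 at 1.91 Å (bond order 0.51), O6-C9 at 2.04 Å (0.37).

At 48% of that stretch the path is not yet at its end: the energy there lies 63.7 kcal/mol above the minimum at the product end of the path. The step has a reaction energy that comes to -49.3 kcal/mol in electronic energy between the minima at the two ends of the path at B3LYP-D3(BJ)/def2-SVP in the gas phase.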